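`C[C:1](=[O:2])[O:9][C@H:4](c1ccccc1F)[CH3:3]`

The bonds to be made and broken, H3-O2, H3-C3 and C4-O9, are read off the reaction as drawn: `C[C:1](=[O:2])[O:9][C@H:4](c1ccccc1F)[CH3:3]>>C[C:1]([OH:2])=[O:9].Fc1ccccc1[CH:4]=[CH2:3]`. As drawn, from left to right, this step is an ester pyrolysis (syn elimination of an acid from a carboxylic or carbonic ester). The reactant `C[C:1](=[O:2])[O:9][C@@H:4]([CH3:3])c1ccccc1F` is an ester of acetic acid. In its acyl part, C1 carries a methyl group, a double bond to O2 and a single bond to O9. O9 links this acyl part to C4, a stereocentre as drawn. C4 bears O9, one hydrogen, the methyl carbon C3 and a benzene ring. That ring has a fluorine on the carbon next to the one attached to C4. C3 bears three hydrogens, and H3 is the one that takes part in the reaction. The other two stay on C3, and the methyl group on C1 stays as drawn, as do the ring and its fluorine. One bond forms: H3-O2 joins the carbonyl oxygen of the ester to a hydrogen of the methyl group on C4. Two bonds break: H3-C3 and C4-O9. Three further bonds change their order as drawn: C3-C4 rises to a double bond, O9-C1 rises to a double bond, and C1-O2 drops to a single bond. At the saddle point the reacting atoms O2, C1, O9, C4, C3 and H3 form a ring of six atoms. Acetic acid `C[C:1](=[O:9])[OH:2]` now bears the former H3 on O2 and has O9 as its carbonyl oxygen, and the alkene `[CH2:3]=[CH:4]c1ccccc1F` bears the fluorinated ring on C4 and two hydrogens on C3. Gas phase, electronic energies, barriers from the reactant at its lowest located minimum; the geometries come from B3LYP-D3(BJ)/def2-SVP. The barrier of this step: 44.0 kcal/mol at B3LYP/def2-SVP; 43.7 kcal/mol at B3LYP-D3(BJ)/def2-SVP; the move, -0.3 kcal/mol. Eight of ten of the 95 steps of its class computed alike show a move between -1.1 kcal/mol and +0.7 kcal/mol, with a median of -0.2 kcal/mol: this step lies inside that span. A small median move, -0.2 kcal/mol: what counts on a next step of this class computed alike is the allowance, 0.9 kcal/mol around the barrier at B3LYP/def2-SVP with the median added: it held in eight of ten or more of these steps. On this step itself 44.0 kcal/mol with the median added gives 43.8 kcal/mol, 0.1 kcal/mol from the 43.7 kcal/mol at B3LYP-D3(BJ)/def2-SVP: within that allowance; without the median added the miss is 0.3 kcal/mol; this step is itself among the 95 steps counted.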